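Given `F[B-:6](F)([CH2:1][CH:8]=[CH2:2])[N+:4](Cc1ccccc1Cl)=[CH2:7]>>F[B:6](F)[N:4](Cc1ccccc1Cl)[CH2:7][CH2:2][CH:8]=[CH2:1]`, which bonds have to be made and broken, and what barrier does this step have?

C2-C7 has to be made and C1-B6 has to be broken. As drawn, from left to right, this step is a transfer of the allyl group from boron to the imine carbon within the adduct of an allylborane with an imine, over a ring of six, giving an aminoborane.

In the reactant `[CH2:2]=[CH:8][CH2:1][B-:6](F)(F)[N+:4](=[CH2:7])Cc1ccccc1Cl`, B6 carries a formal negative charge and holds two fluorines, the methylene carbon C1 of the allyl group, and N4. N4 carries a formal positive charge; it holds B6, a chlorobenzyl group through that group's methylene carbon, and C7 through a double bond. The chlorine stands on the benzene ring, on the carbon next to the one that bears that methylene. C7 is a methylene end with two hydrogens. In the allyl group, C1 is joined by a single bond to C8, a carbon with one hydrogen, and C8 is joined by a double bond to C2, the other methylene end.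

The new bond C2-C7 joins C2 to C7. N4-C7 drops to a single bond, C2-C8 drops to a single bond, and C8-C1 rises to a double bond. In the product `[CH2:1]=[CH:8][CH2:2][CH2:7][N:4](Cc1ccccc1Cl)[B:6](F)F`, no atom carries a formal charge: B6 has three bonds, to two fluorines and N4, and C7, C2, C8 and C1 make up an unbranched chain of four carbons on N4. At the saddle point the reacting atoms form a ring of six atoms, a chair.

A solvent model enters by single points alone, on the geometries optimised in the gas phase; the barriers told here are electronic energies, all at B3LYP-D3(BJ)/def2-SVP; the zero of every barrier is the reactant at its lowest located minimum. This step's barrier is 5.3 kcal/mol in the gas phase and 6.4 kcal/mol in a conductor-like polarizable continuum model of acetonitrile; that makes a shift of +1.1 kcal/mol. Among the steps counted for the class, 192 in all, a median shift of +2.0 kcal/mol is found, and a span of +1.1 kcal/mol to +3.1 kcal/mol for eight of ten; this step is one of the counted; it lies at the lower edge of that span. Should a further step of the class come up, the barrier in the conductor-like model of acetonitrile is estimated as the one in the gas phase plus 2.0 kcal/mol, in most cases within 1.1 kcal/mol, the farthest that the span runs from its median; the margin takes up the spread of the shift: how near a continuum model comes to a real solvent is another matter; more than half of the median shift is margin here (1.1 kcal/mol of 2.0 kcal/mol): the direction carries to a further step, the size much less so. Taking this step as the case, 5.3 kcal/mol plus 2.0 kcal/mol is 7.3 kcal/mol; the barrier computed in the conductor-like model of acetonitrile is 6.4 kcal/mol; the gap, 0.9 kcal/mol, lies inside the margin; with nothing added the gap would be 1.1 kcal/mol.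

How often such an estimate holds was counted on some computed cases of the class; for further cases it may hold less often.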